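`[CH:4]#[N+:7][NH-:8].Fc1cc(F)cc([C:5]#[CH:3])c1`

Two bonds have to be made here, C4-C5 and N8-C3, and none has to be cut outright: `[CH:4]#[N+:7][NH-:8].Fc1cc(F)cc([C:5]#[CH:3])c1>>Fc1cc(F)cc(-[c:5]2[cH:4][n:7][nH:8][cH:3]2)c1`. On the left, `[CH:4]#[N+:7][NH-:8]` brings the chain C4, N7, N8, and `[CH:3]#[C:5]c1cc(F)cc(F)c1` brings the alkyne carbons C5 and C3, with the difluorophenyl ring on C5. C4-N7 and C5-C3 are both drawn as triple bonds on the left and as ring bonds on the right. The product `Fc1cc(F)cc(-c2cn[nH]c2)c1` carries a new ring of five atoms with two neighbouring nitrogens.

As drawn, from left to right, this step is a 1,3-dipolar cycloaddition of a nitrile imine to an alkyne.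

A synthetic chemist reaching for this result wants one number for the climb, yet one saddle point can be quoted as several correct barriers. How high is the climb? What happens to that figure when the kind of energy changes? And what happens when the same geometries go through other levels of theory?

Energies are given in electronic energy at ωB97M-V/def2-TZVP//B3LYP-D3(BJ)/def2-SVP in the gas phase and a barrier is counted from the separated molecules, unless something else is named. On that footing the climb comes out as a 9.0 kcal/mol barrier at ωB97M-V/def2-TZVP//B3LYP-D3(BJ)/def2-SVP in the gas phase, in electronic energy, above the separated molecules.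

Now I change the kind of energy, one step at a time, and keep the saddle point itself. The next entry is a 9.9 kcal/mol barrier at ωB97M-V/def2-TZVP//B3LYP-D3(BJ)/def2-SVP in the gas phase, in electronic energy with zero-point energy, above the separated molecules. Then comes a 9.5 kcal/mol barrier at ωB97M-V/def2-TZVP//B3LYP-D3(BJ)/def2-SVP in the gas phase, in enthalpy, above the separated molecules. Free energy is the next kind, and the calculation has a 20.5 kcal/mol barrier at ωB97M-V/def2-TZVP//B3LYP-D3(BJ)/def2-SVP in the gas phase, in free energy (harmonic, 1 atm), above the separated molecules. The same move can also be read at the geometry's own level. Going from electronic energy to free energy (harmonic, 1 atm) at B3LYP-D3(BJ)/def2-SVP in the gas phase raises the barrier, counted from the separated molecules, by 11.5 kcal/mol. Low modes can be handled another way, and that version has a 21.4 kcal/mol barrier at ωB97M-V/def2-TZVP//B3LYP-D3(BJ)/def2-SVP in the gas phase, in free energy (low modes after Grimme, 1 atm), above the separated molecules.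

That leaves the standard state. The standard state of a free energy names the reference amount of each molecule, a pressure for a gas and a concentration for dissolved species, at which that free energy is counted. The harmonic treatment on the concentration footing has an 18.6 kcal/mol barrier at ωB97M-V/def2-TZVP//B3LYP-D3(BJ)/def2-SVP in the gas phase, in free energy (harmonic, 1 M), above the separated molecules. The low-mode treatment on that footing has a 19.5 kcal/mol barrier at ωB97M-V/def2-TZVP//B3LYP-D3(BJ)/def2-SVP in the gas phase, in free energy (low modes after Grimme, 1 M), above the separated molecules.

Next I keep the kind of energy plain and leave the structures alone, and only the method that prices them changes. On the geometries optimised at B3LYP-D3(BJ)/def2-SVP, the saddle point's and those of the minima on both sides, the barrier in electronic energy above the separated molecules in the gas phase comes to 6.5 kcal/mol at B3LYP-D3(BJ)/def2-SVP, 8.5 kcal/mol at B3LYP-D3(BJ)/def2-TZVP, 9.3 kcal/mol at ωB97X-D/6-311+G(d,p) and 9.0 kcal/mol at ωB97M-V/def2-TZVP. One comparison starts from the geometry's own level: set against B3LYP-D3(BJ)/def2-SVP, B3LYP-D3(BJ)/def2-TZVP//B3LYP-D3(BJ)/def2-SVP raises the barrier, counted from the separated molecules, by 2.0 kcal/mol; both barriers are in electronic energy in the gas phase. A second comparison starts from the same place: set against B3LYP-D3(BJ)/def2-SVP, ωB97X-D/6-311+G(d,p)//B3LYP-D3(BJ)/def2-SVP raises the barrier, counted from the separated molecules, by 2.8 kcal/mol; both barriers are in electronic energy in the gas phase.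

The step has a reaction energy of -108.2 kcal/mol at ωB97M-V/def2-TZVP//B3LYP-D3(BJ)/def2-SVP in the gas phase, in electronic energy, between the minima at the two ends of the path. It also has a reaction energy of -105.8 kcal/mol at B3LYP-D3(BJ)/def2-SVP in the gas phase, in electronic energy, between the minima at the two ends of the path.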